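What stands at the reactant end of the path, before any bond has started to change? One neutral molecule, `CC(C)(C)[C:4]1=[C:8](C)[CH2:7][S:6](=O)(=O)[CH2:1]1`. Its ring has five atoms: C1, C4, C8, C7 and S6, in that order round the ring. C4 and C8 are joined by the one double bond of the ring. C1 and C7 are methylene carbons, each bonded to the sulfur S6, and S6 also carries two oxygens, each drawn with a double bond.

What lies at the other end? Two molecules, the diene `C=C(C)C(=C)C(C)(C)C` and sulfur dioxide, `O=S=O`. With the labels on, the whole step is `CC(C)(C)[C:4]1=[C:8](C)[CH2:7][S:6](=O)(=O)[CH2:1]1>>CC(C)(C)[C:4]([C:8](C)=[CH2:7])=[CH2:1].O=[S:6]=O`.

The step drawn here, read from left to right, is a cheletropic loss of sulfur dioxide from a 3-sulfolene to a diene.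

Which bonds to sulfur go? The ring holds S6 by two bonds, C1-S6 and C7-S6, and both break in the same step. No bond forms between atoms that were apart. S6 leaves with its two oxygens, and those stay on it in the product as drawn.

What becomes of the four carbons left behind? They stay joined as a chain, C1, C4, C8, C7. C1-C4 rises to a double bond. C8-C7 rises to a double bond. C4-C8 drops to a single bond. So the double bond drawn between C4 and C8 gives way to two double bonds at the ends of the chain, and C1 and C7 become the methylene ends of the diene.

What is left of the ring in the products? Nothing: the ring of five atoms opens at S6, and one molecule becomes two.

What does this step bear at the reacting atoms? C4 carries a tert-butyl group, and C8 carries a methyl group. These two groups stand on neighbouring ring carbons, and both stay in place through the step: in the diene the tert-butyl group is still on C4 and the methyl group still on C8. C1 and C7 carry two hydrogens each and keep them. The two methylene carbons differ as drawn by their neighbours: C1 is bonded to C4 with its tert-butyl group, C7 to C8 with its methyl group. S6 bears no carbon group beyond C1 and C7.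

Energies are electronic, at B3LYP-D3(BJ)/def2-SVP in the gas phase, counted from the minimum at the reactant end of the path; how far a bond has come means the share made of its change in Wiberg bond order between the path's two ends. The step has a barrier of 22.1 kcal/mol and a reaction energy of +1.8 kcal/mol. At the saddle point C1-S6 measures 2.45 Å (bond order 0.28) and C7-S6 measures 2.15 Å (bond order 0.44). There the two breaking bonds have come 54% of their way on the mean; in its class, 408 steps computed alike, the median is 54% and eight of ten lie between 50% and 58%: this step lies inside that span. Halved at the median of their reaction energies, +1.1 kcal/mol, these steps show a median of 54% at the saddle points of the half with the lower reaction energies and of 55% in the other half: within a point of each other: in this class the two halves do not part; this step is of the half with the higher reaction energies. Three classes computed alike, in the order of their median reaction energies, each with that median and with the median of how far the bonds have come at its saddle points: a Diels-Alder reaction, 3,848 steps: -34.9 kcal/mol, 35%; a [2+2] cycloaddition of two ketenes to a cyclobutane-1,3-dione, 68 steps: -27.8 kcal/mol, 39%; this step's class, 408 steps: +1.1 kcal/mol, 54%. On a next step of this step's class allow for 4 points to either side of the class's median: eight of ten or more of its steps lie within that. With the geometries unchanged, a better level, ωB97M-V/def2-TZVP, gives this step a barrier of 36.8 kcal/mol. For steps of this kind ωB97M-V/def2-TZVP puts the reaction energy about 13 kcal/mol higher than B3LYP-D3(BJ)/def2-SVP does, which would make it about +15 kcal/mol for this step. At ωB97M-V/def2-TZVP the median reaction energy for this step's class would be about +14 kcal/mol in place of +1.1 kcal/mol.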